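`FC(F)[N+:1]([B-:3](F)(F)[CH2:5][CH:2]=[CH2:6])=[CH2:9]`

The ring of atoms in which the bonds change runs from N1 through B3, C5, C2 and C6 to C9, and C9 is joined back to N1 by its double bond: `FC(F)[N+:1]([B-:3](F)(F)[CH2:5][CH:2]=[CH2:6])=[CH2:9]>>FC(F)[N:1]([B:3](F)F)[CH2:9][CH2:6][CH:2]=[CH2:5]`.

The step drawn here, read from left to right, is a transfer of the allyl group from boron to the imine carbon within the adduct of an allylborane with an imine, over a ring of six, giving an aminoborane.

Which bonds must change? C6-C9 forms and C5-B3 breaks. Around the ring, C2-C5 rises to a double bond, C6-C2 drops to a single bond, and N1-C9 drops to a single bond. At the saddle point the six atoms lie roughly as in the boat form of cyclohexane, not as in its chair form.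

How high is the pass over that saddle point, and what does the word barrier mean for it? Several numbers can be quoted for one saddle point, all of them correct, and each one needs its kind of energy and its zero. Unless something else is named, barriers are counted from the reactant at its lowest located minimum and given in electronic energy, in the gas phase, at ωB97M-V/def2-TZVP//B3LYP-D3(BJ)/def2-SVP. The calculation gives a barrier that comes to 8.8 kcal/mol above the reactant at its lowest located minimum, in electronic energy at ωB97M-V/def2-TZVP//B3LYP-D3(BJ)/def2-SVP in the gas phase.

What does zero-point energy make of that? With this correction the computed step shows a barrier that comes to 9.2 kcal/mol above the reactant at its lowest located minimum, in electronic energy with zero-point energy at ωB97M-V/def2-TZVP//B3LYP-D3(BJ)/def2-SVP in the gas phase. At B3LYP-D3(BJ)/def2-SVP in the gas phase, electronic energy with zero-point energy in place of electronic energy moves the barrier, counted from the reactant at its lowest located minimum, by 0.4 kcal/mol: the two values count as about the same.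

And the enthalpy? The same saddle point has a barrier that comes to 8.3 kcal/mol above the reactant at its lowest located minimum, in enthalpy at ωB97M-V/def2-TZVP//B3LYP-D3(BJ)/def2-SVP in the gas phase. At B3LYP-D3(BJ)/def2-SVP in the gas phase, enthalpy in place of electronic energy moves the barrier, counted from the reactant at its lowest located minimum, by 0.5 kcal/mol: the two values count as about the same.

The next kind of energy is free energy, taken at the start with every vibration treated as harmonic. In the calculation the step has a barrier that comes to 11.0 kcal/mol above the reactant at its lowest located minimum, in free energy (harmonic, 1 atm) at ωB97M-V/def2-TZVP//B3LYP-D3(BJ)/def2-SVP in the gas phase. At B3LYP-D3(BJ)/def2-SVP in the gas phase, free energy (harmonic, 1 atm) in place of electronic energy raises the barrier, counted from the reactant at its lowest located minimum, by 2.2 kcal/mol.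

What becomes of the soft vibrations? The treatment of low modes after Grimme gives each vibration an entropy between that of a harmonic oscillator and that of a free rotor, nearer the rotor the softer the vibration, and it leaves zero-point energy and enthalpy harmonic. Under it the step shows a barrier that comes to 10.4 kcal/mol above the reactant at its lowest located minimum, in free energy (low modes after Grimme, 1 atm) at ωB97M-V/def2-TZVP//B3LYP-D3(BJ)/def2-SVP in the gas phase. At B3LYP-D3(BJ)/def2-SVP in the gas phase, free energy (low modes after Grimme, 1 atm) in place of electronic energy raises the barrier, counted from the reactant at its lowest located minimum, by 1.6 kcal/mol.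

Each of these free energies also names a standard state. With the other standard state, the harmonic treatment gives a barrier that comes to 11.0 kcal/mol above the reactant at its lowest located minimum, in free energy (harmonic, 1 M) at ωB97M-V/def2-TZVP//B3LYP-D3(BJ)/def2-SVP in the gas phase. The treatment of low modes then gives a barrier that comes to 10.4 kcal/mol above the reactant at its lowest located minimum, in free energy (low modes after Grimme, 1 M) at ωB97M-V/def2-TZVP//B3LYP-D3(BJ)/def2-SVP in the gas phase.

From where is the barrier counted? The minimum at the reactant end of the path is a starting point of its own. From it, the path shows a barrier that comes to 8.8 kcal/mol above the minimum at the reactant end of the path, in electronic energy at ωB97M-V/def2-TZVP//B3LYP-D3(BJ)/def2-SVP in the gas phase.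

Where does the step lead? The path has a reaction energy of -33.9 kcal/mol between the minima at the two ends of the path, in electronic energy at B3LYP-D3(BJ)/def2-SVP in the gas phase. It also has a reaction energy of -34.7 kcal/mol between the minima at the two ends of the path, in electronic energy at ωB97M-V/def2-TZVP//B3LYP-D3(BJ)/def2-SVP in the gas phase.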